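Look first at what sits on the reacting atoms. In `O=[C:6]=[CH:9]Br`, C6 carries the oxygen of the carbonyl and C9 carries a bromine and a hydrogen. In `C1C[CH:5]=[CH:2]1`, C5 and C2 are the two doubly bonded carbons of a four-membered ring. What has to happen? C9-C5 forms and C6-C2 forms, which gives `O=[C:6]1[C@H:9](Br)[C@@H:5]2CC[C@H:2]12`, a cyclobutanone joined to the ring that was already there.

How high should the climb be? The forecaster reasoned that the bromine would make the addition easier than for a ketene without it. It thought that the ring's double bond should be a willing partner, and it expected the barrier to lie under that of the plainest ketene and alkene pair. For the reaction energy, the forecaster argued that two new single bonds in exchange for two pi bonds should release energy. It reasoned that the second small ring would take some of that release back.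

Now you need an energy, and with it a convention: what follows is electronic energy at ωB97M-V/def2-TZVP on geometries from B3LYP-D3(BJ)/def2-SVP in the gas phase wherever nothing else is named, with each barrier counted from the separated molecules. For this saddle point the calculation finds a barrier in electronic energy above the separated molecules at ωB97M-V/def2-TZVP//B3LYP-D3(BJ)/def2-SVP in the gas phase that comes to 28.4 kcal/mol. On the height of the climb, the blind forecast of 19.0 kcal/mol for the barrier in electronic energy above the separated molecules at ωB97M-V/def2-TZVP//B3LYP-D3(BJ)/def2-SVP in the gas phase lies 9.4 kcal/mol under the calculated value. And the energy of the whole step? The blind forecast of -38.0 kcal/mol for the reaction energy in electronic energy between the separate, relaxed molecules of the two sides at ωB97M-V/def2-TZVP//B3LYP-D3(BJ)/def2-SVP in the gas phase lies 0.2 kcal/mol over the calculated value and counts as a hit.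

From where else can you count? The two partners form a complex on their way to the saddle point, and from that starting point you get a barrier in electronic energy above the complex of the two partners at ωB97M-V/def2-TZVP//B3LYP-D3(BJ)/def2-SVP in the gas phase that comes to 31.5 kcal/mol. At the geometry's own level, counted from the complex of the two partners the barrier in electronic energy at B3LYP-D3(BJ)/def2-SVP in the gas phase is 4.3 kcal/mol higher than counted from the separated molecules. One caution: in a basis of this size each partner borrows the other's basis functions once the two are close, which lowers the complex and the transition state by a few kcal/mol against the separated molecules (basis-set superposition).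

What do other levels make of the same geometries? Side by side, keeping the structures of the saddle point and of the minima on both sides as B3LYP-D3(BJ)/def2-SVP gave them, the barrier in electronic energy above the separated molecules in the gas phase is 21.7 kcal/mol at B3LYP-D3(BJ)/def2-SVP, 28.0 kcal/mol at M06-2X/def2-TZVP, 28.2 kcal/mol at ωB97X-D/def2-TZVP and 28.4 kcal/mol at ωB97M-V/def2-TZVP. Taken as a shift, going from B3LYP-D3(BJ)/def2-SVP to M06-2X/def2-TZVP//B3LYP-D3(BJ)/def2-SVP, in electronic energy in the gas phase, raises the barrier, counted from the separated molecules, by 6.3 kcal/mol. In the same way, going from B3LYP-D3(BJ)/def2-SVP to ωB97X-D/def2-TZVP//B3LYP-D3(BJ)/def2-SVP, in electronic energy in the gas phase, raises the barrier, counted from the separated molecules, by 6.4 kcal/mol.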